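`O=C(c1cccc([C:9]#[N+:1][S-:4])c1)C(F)(F)F.Cl[C:5]#[CH:2]>>O=C(c1cccc(-[c:9]2[n:1][s:4][cH:2][c:5]2Cl)c1)C(F)(F)F`

`O=C(c1cccc([C:9]#[N+:1][S-:4])c1)C(F)(F)F.Br[C:5]#[CH:2]>>O=C(c1cccc(-[c:9]2[n:1][s:4][cH:2][c:5]2Br)c1)C(F)(F)F`

The two reactions drawn here belong to one class: read from left to right, each is a 1,3-dipolar cycloaddition of a nitrile sulfide to an alkyne.

Both reactions start from the same nitrile sulfide. It is a benzene ring with two substituents in a meta relation: a trifluoroacetyl group and the chain C9-N1-S4. In that chain, C9 is joined to the benzene ring and by a triple bond to N1, which carries a formal positive charge; S4, at the end of the chain, carries a formal negative charge. The partner in each reaction is a terminal haloalkyne, with the triple bond C5-C2 and a hydrogen on C2. The same two bonds form in both reactions: C9-C5 at one end of the dipole and S4-C2 at the other. No bond breaks as drawn. The atoms C9, N1, S4, C2 and C5 close a five-membered ring, in which C9-N1 and C5-C2 stay as ring bonds. The one group that is changed sits on C5: a chlorine atom in the chloro member and a bromine atom in the bromo member. C5 is an atom that gains a bond, the new bond C9-C5, and the halogen therefore stands directly on a reacting atom. The products are neutral isothiazoles, each with the trifluoroacetyl-substituted benzene ring on C9, the halogen on C5 and hydrogen on C2.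

The kind of energy and the medium stay the same throughout: electronic energy, in the gas phase; the energies at both levels rest on the geometries optimised at B3LYP-D3(BJ)/def2-SVP; two barriers that lie 1.0 kcal/mol or less apart count as too close to call; the two barriers have the same kind of zero: the separated molecules.

At B3LYP-D3(BJ)/def2-SVP one finds a barrier of 7.6 kcal/mol for the chloro member and of 6.8 kcal/mol for the bromo member, a gap of 0.8 kcal/mol: too close to call.

At B3LYP-D3(BJ)/def2-TZVP the barrier is 10.0 kcal/mol for the chloro member and 8.7 kcal/mol for the bromo member, a gap of 1.3 kcal/mol with the bromo member as the lower.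

The change from B3LYP-D3(BJ)/def2-SVP to B3LYP-D3(BJ)/def2-TZVP moves the chloro member's barrier by +2.4 kcal/mol and the bromo member's by +1.9 kcal/mol; the bromo member's barrier less the chloro member's makes a gap of -0.8 kcal/mol before the change and of -1.3 kcal/mol after, a move of 0.5 kcal/mol.

Across 312 counted pairs of 247 reactions in this class, a gap moves by 0.2 kcal/mol in the median where a barrier moves by 2.2 kcal/mol (sizes alone), and by 0.6 kcal/mol or less in eight pairs of ten; 99 of the pairs have a gap that is called at B3LYP-D3(BJ)/def2-SVP: at B3LYP-D3(BJ)/def2-TZVP the order is kept in 81 of these, turned round in none and too close to call in 18; this pair is one of those counted.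

Where a further pair of the class comes in, the gap at B3LYP-D3(BJ)/def2-SVP carries over to B3LYP-D3(BJ)/def2-TZVP as it is, within 0.6 kcal/mol in eight cases of ten; a barrier by itself moves by 2.2 kcal/mol in the median, at least twice as far as a gap (0.2 kcal/mol); these numbers leave aside how near either level comes to the truth.

For this pair the gap's move is 0.5 kcal/mol: within the 0.6 kcal/mol that covers eight cases of ten; and an order that cannot be called at B3LYP-D3(BJ)/def2-SVP is called at B3LYP-D3(BJ)/def2-TZVP: the lower barrier is the bromo member's.

How often such an estimate holds was counted on some computed cases of the class; for further cases it may hold less often.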